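`C[C:3]#[N+:5][CH2-:2].C[C:6]#[C:1]c1ccccc1Cl>>C[C:3]1=[N:5][CH2:2][C:6](C)=[C:1]1c1ccccc1Cl`

`[CH:3]#[N+:5][CH2-:2].C[C:6]#[C:1]c1ccccc1Cl>>C[C:6]1=[C:1](c2ccccc2Cl)[CH:3]=[N:5][CH2:2]1`

Taken from left to right as drawn, each of the two reactions is a 1,3-dipolar cycloaddition of a nitrile ylide to an alkyne.

One group separates the two structures: the methyl member carries a methyl group on C3 of the nitrile ylide, and the hydrogen member carries a hydrogen atom there. C3 is itself an atom whose bonds change, and the varied group stands directly on it. On the left-hand side of each reaction stand two molecules. One is the nitrile ylide, in which C3 is triply bonded to a positively charged N5, and N5 is bonded to the negatively charged methylene carbon C2. The other, the same in both members, is an alkyne: C6 carries a methyl group, C1 a chlorophenyl group. The right-hand side is one molecule with a five-membered ring and no formal charges. Its ring runs C3, N5, C2, C6, C1 and back to C3. Two bonds are new in both members: C3-C1 and C2-C6. No bond is gone outright in either member. C1-C6 is triple on the left-hand side and double on the right-hand side, and the carbon-nitrogen bond at C3 is triple on the left-hand side and double on the right-hand side. On the right-hand side the varied group still stands on C3, now a ring atom doubly bonded to N5 and singly bonded to C1.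

A reaction energy is, for both members, the difference between the separate, relaxed molecules of the two sides, left-hand side subtracted from right-hand side; lower means further towards the negative; at 1.0 kcal/mol or less apart, two reaction energies are too close to call; the four numbers rest on the structures optimised at B3LYP-D3(BJ)/def2-SVP, on which the harmonic frequencies are computed at the same level; only the kind of energy changes; level and medium stay B3LYP-D3(BJ)/def2-SVP and the gas phase; each free energy is that of ideal gases at 1 atm and 298.15 K; where two molecules become one, the free motion of two is traded for vibration in one, and the entropy so lost puts the reaction energy in free energy above the electronic one.

The reaction energies in electronic energy are -91.2 kcal/mol (the methyl member) and -89.4 kcal/mol (the hydrogen member); the methyl member's reaction energy is the lower of the two, by 1.8 kcal/mol.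

In free energy, -71.0 kcal/mol is computed as the reaction energy of the methyl member, -69.4 kcal/mol as that of the hydrogen member; the difference comes to 1.6 kcal/mol, and the lower value belongs to the methyl member.

On paper, the hydrogen member's reaction forwards and the methyl member's backwards add up to an exchange, whose energy is the hydrogen member's reaction energy less the methyl member's.

The step from electronic energy to free energy changes the reaction energy of the methyl member by +20.2 kcal/mol and that of the hydrogen member by +20.0 kcal/mol; the difference was +1.8 kcal/mol and becomes +1.6 kcal/mol: a change of 0.2 kcal/mol.

For this class the count runs over 330 pairs, which draw on 305 reactions: 0.4 kcal/mol is the median size of a difference's change, 19.2 kcal/mol that of a reaction energy's shift; in eight pairs out of ten the change is 0.8 kcal/mol or less; a lower member is named in electronic energy in 193 pairs; in free energy that member stays lower in 169, gives way in none, and the call is too close in 24; this pair is one of the pairs counted for the class.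

In the case of one more pair from this class, the difference in free energy can be put equal to the one in electronic energy, a rule that is off by 0.8 kcal/mol or less eight times out of ten; of the 193 ranked pairs the ranking survives in 169; one reaction energy alone shifts by 19.2 kcal/mol in the median, at least double the 0.4 kcal/mol of a difference; the 0.8 kcal/mol reflects how the differences scatter, not how accurate the harmonic treatment is.

This pair's own difference changes by 0.2 kcal/mol between the two settings, within the rule's 0.8 kcal/mol; the methyl member stays the lower member, in electronic energy and in free energy.

How often such an estimate holds was counted on some computed cases of the class; for further cases it may hold less often.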